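Notes to self: a boron shift on a substituted cyclopentadiene. As drawn: `C[B:6](C)[C@@H:5]1[CH:3]=[CH:1][CH:7]=[C:4]1c1cccc(Cl)c1>>C[B:6](C)[C@:4]1(c2cccc(Cl)c2)[CH:5]=[CH:3][CH:1]=[CH:7]1`. On the left, C5 is the saturated ring carbon. It carries the dimethylboryl group, which is B6 with its two methyl groups, and one hydrogen. Next to it in the ring sits C4, which carries the meta-chlorophenyl group and no hydrogen; C4 is doubly bonded to C7. The other neighbour of C5 is C3, doubly bonded to C1. C1 and C7 are joined by a single bond, so the five-membered ring closes and the two double bonds are conjugated. B6 has three carbon neighbours on both sides of the arrow, so boron stays three-coordinate.

Now the right side. C4 holds both the boryl group and the aryl group and is the saturated ring carbon here. C5 keeps its hydrogen and is doubly bonded to C3, and C7 is doubly bonded to C1. So boron passes from C5 to the adjacent C4, one ring position along, and no hydrogen changes place. The ring stays intact, with five carbons on each side. One bond to boron forms, B6-C4, and one breaks, B6-C5. The remaining changes are all inside the ring: the double bonds of the reactant are C1-C3 and C4-C7, and those of the product are C5-C3 and C7-C1.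

How high is the saddle point of this shift? Energies are electronic, at B3LYP-D3(BJ)/def2-SVP; the barrier is counted from the minimum at the reactant end of the path; each number in a solvent rests on single points at the gas-phase geometries and is set against the gas phase; 0.5 kcal/mol or less counts as about the same. For the passage of boron from C5 to C4, the calculation finds a barrier of 9.6 kcal/mol in the gas phase. With the conductor-like model, acetonitrile raises the barrier by 0.1 kcal/mol; toluene raises it by 0.1 kcal/mol: both count as about the same as in the gas phase. With SMD, acetonitrile raises the barrier by 0.4 kcal/mol; toluene raises it by 0.3 kcal/mol: both count as about the same as in the gas phase. The conductor-like model and SMD lie within 0.5 kcal/mol of each other in the barrier, for each solvent. The charges are IAO charges. The labelled atoms are the boron B6 and the ring carbons C1, C3, C4, C5 and C7: B6-C4 forms, B6-C5 breaks, C5-C3 and C7-C1 rise to double bonds, and C4-C7 and C1-C3 drop to single bonds. The labelled atoms bear about as much charge, whatever its sign, at the transition state as at the reactant end of the path. Take 100 steps computed alike whose labelled atoms bear about as much charge, signs aside, at the transition state: acetonitrile in the conductor-like model lowers the barrier in 46 of them, leaves it about the same in 36 and raises it in 18; this step is among the 36 with about the same barrier; in SMD acetonitrile leaves this step's barrier about the same.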